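Take the drawing at its word: `Clc1ccc([C:5]#[CH:7])cc1.C[B:6](Cl)[Cl:3]>>C[B:6](Cl)/[CH:7]=[C:5](/c1ccc(Cl)cc1)[Cl:3]`. On the alkyne, C5 carries the para-chlorophenyl ring, and C7, the terminal carbon, carries a hydrogen. On the boron, B6 bears a methyl group, a chlorine that stays in place, and Cl3, the chlorine that moves. What must change? C7-B6 and C5-Cl3 are new bonds, and B6-Cl3 is lost. C7-C5 is drawn triple on the left and double on the right. As drawn, from left to right, this step is a haloboration of an alkyne, boron and the halogen adding to one side over four centres.

Each of these is a claim about the drawing alone, and the energies must come from the calculation. What exactly does the word barrier stand for here? Three things have to be known: how high the saddle point stands, from which starting point that height is counted, and whether the figure stays put when the level of theory changes.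

Convention comes ahead of any figure: unless something else is named, barriers are counted from the separated molecules and given in electronic energy, in the gas phase, at ωB97M-V/def2-TZVP//B3LYP-D3(BJ)/def2-SVP. On that footing, the saddle point carries a barrier of 13.6 kcal/mol at ωB97M-V/def2-TZVP//B3LYP-D3(BJ)/def2-SVP in the gas phase, in electronic energy, above the separated molecules.

Yet the two partners meet in a complex at the reactant end of the path, and that minimum is a starting point of its own. How high is the same saddle point from there? The calculation has a barrier of 18.0 kcal/mol at ωB97M-V/def2-TZVP//B3LYP-D3(BJ)/def2-SVP in the gas phase, in electronic energy, above the complex of the two partners. How far apart do the two zeros lie at the level of the geometry? Counted from the complex of the two partners the barrier in electronic energy at B3LYP-D3(BJ)/def2-SVP in the gas phase is 6.3 kcal/mol higher than counted from the separated molecules. The depth of the complex is no sharp number here: in a double-zeta basis close partners borrow each other's basis functions, and that lowers both the complex and the transition state by a few kcal/mol against the separated molecules.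

The next question concerns the method, with the geometries held fixed. What does each level give? Level after level on the same structures (the saddle point and the minima on both sides, from B3LYP-D3(BJ)/def2-SVP), the barrier in electronic energy above the separated molecules in the gas phase reads 9.1 kcal/mol at B3LYP-D3(BJ)/def2-SVP, 13.5 kcal/mol at M06-2X/6-31G(d), 13.6 kcal/mol at ωB97X-D/6-311+G(d,p), 15.0 kcal/mol at ωB97X-D/def2-TZVP and 13.6 kcal/mol at ωB97M-V/def2-TZVP.

A row of values still leaves a sceptic asking for the differences. What shift does each level bring against the geometry's own? Going from B3LYP-D3(BJ)/def2-SVP to M06-2X/6-31G(d)//B3LYP-D3(BJ)/def2-SVP, in electronic energy in the gas phase, raises the barrier, counted from the separated molecules, by 4.4 kcal/mol. Next, going from B3LYP-D3(BJ)/def2-SVP to ωB97X-D/6-311+G(d,p)//B3LYP-D3(BJ)/def2-SVP, in electronic energy in the gas phase, raises the barrier, counted from the separated molecules, by 4.5 kcal/mol. Then, going from B3LYP-D3(BJ)/def2-SVP to ωB97X-D/def2-TZVP//B3LYP-D3(BJ)/def2-SVP, in electronic energy in the gas phase, raises the barrier, counted from the separated molecules, by 5.9 kcal/mol.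

A barrier says nothing of where the path arrives. What lies at the other end?

The path shows a -13.3 kcal/mol reaction energy at B3LYP-D3(BJ)/def2-SVP in the gas phase, in electronic energy, between the minima at the two ends of the path. The step has a -11.4 kcal/mol reaction energy at ωB97M-V/def2-TZVP//B3LYP-D3(BJ)/def2-SVP in the gas phase, in electronic energy, between the minima at the two ends of the path.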